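Notes to self on the addition of the hydroxy-dioxirane to isobutylene. On first seeing the structures, the forecaster pictured one cyclic group transfer across the alkene double bond. The whole reaction as drawn is `C[C:1](C)=[CH2:6].C[C:2]1([OH:8])O[O:3]1>>C[C:1](C)([O:3]O[C:2](C)=[O:8])[CH3:6]`. To fix the names: partner A is `C[C:2]1([OH:8])O[O:3]1`, which bears C2, O3, H8 and O8, and partner B is `[CH2:6]=[C:1](C)C`, which bears C1 and C6.

What the drawing says, atom by atom. H8 sits on the hydroxyl oxygen O8, and O8 is attached to C2, the ring carbon of a three-membered ring made of one carbon and two oxygens. O3 is one of those ring oxygens. On the alkene side, C6 is the methylene end and C1 is the carbon that carries two methyl groups. In the product the former H8 is found on C6, which has become a methyl group, and O3 is attached to C1. Going through the list: O8-H8 breaks, C6-H8 forms, C2-O3 breaks, C1-O3 forms. C2-O8 rises to a double bond and becomes the carbonyl of the perester. C1-C6 drops to a single bond. The oxygen-oxygen link stays in place throughout. The reacting atoms form a ring of six atoms at the transition state.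

Now the forecast, made from the structures alone. The forecaster reasoned that the two methyl groups on C1 would stabilise positive charge developing there. It reasoned that the hydrogen would therefore go over to the unsubstituted C6 in a proton-like way, and that O3 would close onto C1 somewhat afterwards. The forecaster thought the hydroxyl hydrogen would be made acidic by the neighbouring peroxide ring, which should further push the hydrogen transfer forward. So the C6-H8 distance was expected to be already near that of a forming bond, while C1-O3 was expected to be still long. On the barrier, the forecaster argued that adding a weak acid across a plain alkene should be costly, because the hydrogen transfer would have to be partly ionic with no medium around it. It reasoned that opening the small ring and the tertiary stabilisation should bring the cost down again. On the look of the transition state, the forecaster judged that a strongly energy-releasing step should be offset by a demanding geometry, and it guessed central.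

On to the calculation, geometry first. The hydrogen is the natural place to begin. The optimised saddle point has C6-H8 measuring 1.25 Å at the transition state, against C6-H8 measuring 1.10 Å at the product end of the path. The blind forecast of 1.35 Å for C6-H8 at the transition state is 0.10 Å longer than the calculated value and counts as a hit. The bond that the hydrogen leaves goes from O8-H8 measuring 0.98 Å at the reactant end of the path to O8-H8 measuring 1.41 Å at the transition state. Next the oxygen delivery. Here the computed structure shows C1-O3 measuring 2.20 Å, with C1-O3 measuring 1.45 Å at the product end of the path for reference. For this distance, the blind forecast of 2.20 Å for C1-O3 at the transition state is exactly the calculated value and counts as a hit. The ring bond that has to open goes from C2-O3 measuring 1.40 Å at the reactant end of the path to C2-O3 measuring 1.61 Å at the transition state.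

The saddle point carries a single imaginary frequency of 880i cm-1. Within that mode, O8-H8 makes up 54% of the stretching of the four forming and breaking bonds in the imaginary mode, and C6-H8 makes up 39% of the stretching of the four forming and breaking bonds in the imaginary mode.

How far has each bond come? A convention to write down once: by bond order is meant the Wiberg bond order in the IAO basis, by charge the IAO charge, at B3LYP-D3(BJ)/def2-SVP. For the hydrogen pair, O8-H8 stands at 64% of its change in bond order at the transition state, and C6-H8 stands at 56% of its change in bond order. For the oxygen pair, C2-O3 stands at 36% of its change in bond order, and C1-O3 stands at 26% of its change in bond order. Across the two pairs, at the transition state, C1-O3 is less advanced than C6-H8, and O8-H8 is further along than C2-O3 at the transition state. Over the whole set, the four forming and breaking bonds have made 45% of their change in bond order on average at the transition state, and the calculation assigns a synchronicity of 0.78 at the transition state. As to where on the path this saddle point lies, the blind forecast that the transition state would be central holds: this is a central transition state. Also worth noting that the path has a single stage.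

Charge between the two molecules: partner B has given up 0.26 e of charge at the transition state.

Last, the height. Convention for energies in these notes: energies are given in electronic energy at ωB97M-V/def2-TZVP//B3LYP-D3(BJ)/def2-SVP in the gas phase, unless something else is named, and a barrier is counted from the separated molecules. Two other functionals are worth keeping beside the main one. The geometry level itself yields a barrier in electronic energy above the separated molecules at B3LYP-D3(BJ)/def2-SVP in the gas phase that comes to 24.3 kcal/mol. A second check returns a barrier in electronic energy above the separated molecules at M06-2X/def2-TZVP//B3LYP-D3(BJ)/def2-SVP in the gas phase that comes to 35.6 kcal/mol. The reference value for these notes is a barrier in electronic energy above the separated molecules at ωB97M-V/def2-TZVP//B3LYP-D3(BJ)/def2-SVP in the gas phase that comes to 32.1 kcal/mol. Set against that value, the blind forecast of 27.0 kcal/mol for the barrier in electronic energy above the separated molecules at ωB97M-V/def2-TZVP//B3LYP-D3(BJ)/def2-SVP in the gas phase lies 5.1 kcal/mol under the calculated value.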